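Step to work through: `CC[C:4]#[N+:1][C-:2](C)C.COC(=O)[C:9]#[N:3]>>CC[C:4]1=[N:1][C:2](C)(C)[N:3]=[C:9]1C(=O)OC`.

Groups first. C4 carries an ethyl group and is triple-bonded to N1, which holds the formal plus charge. C2, the other neighbour of N1, carries two methyl groups and the formal minus charge. On the other molecule, C9 carries the methyl ester group and is triple-bonded to N3, a terminal nitrogen with nothing else on it.

As drawn, from left to right, this step is a 1,3-dipolar cycloaddition of a nitrile ylide to a cyano group. Partner A is `CC[C:4]#[N+:1][C-:2](C)C`, which bears N1, C2 and C4, and partner B is `COC(=O)[C:9]#[N:3]`, which bears N3 and C9.

Two bonds form: C4-C9 and C2-N3. No bond breaks as drawn. C9-N3 is a triple bond on the left and a double bond on the right, and so is N1-C4. The product is a five-membered ring.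

Open questions for later me. How long are the new bonds at the saddle point, and how far has each come? Which partner gives electrons? What does each partner pay to be bent into shape? How high is the climb, and where does the step end?

Geometry to begin with. The saddle point has lengths of 2.27 Å for C4-C9 and 2.45 Å for C2-N3 at the transition state. For comparison, the finished ring has C4-C9 measuring 1.50 Å at the product end of the path and C2-N3 measuring 1.46 Å.

Now progress in terms of bonding. Charges are IAO charges and bond orders are Wiberg bond orders in the IAO basis, at B3LYP-D3(BJ)/def2-SVP. C4-C9 has made 20% of its change in bond order at the transition state, and C2-N3 has made 14% of its change in bond order. For two bonds already present on the left, the saddle point shows a bond order of 2.61 for C9-N3 and a bond order of 1.49 for N1-C2.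

Where does this point lie on the path? This is an early transition state. The path has a single stage, with a synchronicity of 0.83 at the transition state.

Energies from here on. Unless something else is named, an energy here is a free energy (harmonic, 1 atm) at PBE0-D3(BJ)/def2-TZVP on geometries from B3LYP-D3(BJ)/def2-SVP in the gas phase and a barrier is counted from the separated molecules.

Which way does the charge go? Partner A has given up 0.26 e of charge at the transition state, and partner B has taken up 0.26 e of charge at the transition state. On the orbital side, the gap from the HOMO of partner A to the LUMO of partner B at B3LYP-D3(BJ)/def2-SVP, 2.8 eV, is smaller than the gap from the HOMO of partner B to the LUMO of partner A at B3LYP-D3(BJ)/def2-SVP, 9.1 eV.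

Next, the price of bending each partner. In the calculation, the electronic distortion energy of partner B at B3LYP-D3(BJ)/def2-SVP in the gas phase, 4.1 kcal/mol, is smaller than that of partner A, 9.4 kcal/mol. Between the bent partners there is an electronic interaction energy of -20.8 kcal/mol between the two distorted partners at the transition state at B3LYP-D3(BJ)/def2-SVP in the gas phase.

Now the climb itself. The calculation arrives at a barrier that comes to 6.1 kcal/mol above the separated molecules, in free energy (harmonic, 1 atm) at PBE0-D3(BJ)/def2-TZVP//B3LYP-D3(BJ)/def2-SVP in the gas phase.

And the end of the step? The ring lies at a reaction energy that comes to -55.4 kcal/mol between the separate, relaxed molecules of the two sides, in free energy (harmonic, 1 atm) at PBE0-D3(BJ)/def2-TZVP//B3LYP-D3(BJ)/def2-SVP in the gas phase.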